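The question is how the barrier of `C/[N+:6]([CH2-:3])=[CH:9]\[c:4]1ccc([N+](=O)[O-])cc1.C[C:2]#[CH:7]>>C[N:6]1[CH2:3][CH:7]=[C:2](C)[C@H:9]1[c:4]1ccc([N+](=O)[O-])cc1` responds when the 4-nitrophenyl group on C9 is exchanged for a 4-fluorophenyl group.

In `[CH2-:3]/[N+:6](C)=[CH:9]/[c:4]1ccc([N+](=O)[O-])cc1`, C3 is a bare methylene end with a formal negative charge, N6 carries a methyl group and a formal positive charge, and C9 carries the aryl group. In `[CH:7]#[C:2]C`, C7 is the terminal alkyne carbon and C2 carries the methyl group. The new bonds are C9-C2 and C3-C7. The product holds a five-membered ring. C9 gains a bond, and the aryl ring stands directly on it. The nitro or fluoro group sits at the para position of that ring, off the reacting atoms.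

From the structures alone, the forecaster reasoned that the barrier would be governed by how readily negative charge flows out of the two ends of the charged partner into the forming bonds. It thought a fluoro group would leave that charge close to the charge in a plain phenyl compound. It expected a nitro group to pull charge away from C9 and onto its oxygens, leaving C9 a poorer nucleophile. The forecaster argued that the ring would twist on the way to the transition state and give up this extra stabilization. It concluded that the 4-fluorophenyl member should have the lower barrier and guessed a definite gap between the two members.

The level is ωB97M-V/def2-TZVP//B3LYP-D3(BJ)/def2-SVP in the gas phase, the energies are given in electronic energy and a barrier is counted from the separated molecules, unless something else is named. The blind forecast that the 4-fluorophenyl member would have the lower barrier holds: the barrier in electronic energy above the separated molecules at ωB97M-V/def2-TZVP//B3LYP-D3(BJ)/def2-SVP in the gas phase for the 4-nitrophenyl member, 2.0 kcal/mol, is higher than that for the 4-fluorophenyl member, 0.5 kcal/mol. On the size of the gap, the blind forecast of 2.0 kcal/mol for the gap by which the 4-fluorophenyl member would lie below the other, both barriers taken in electronic energy above the separated molecules at ωB97M-V/def2-TZVP//B3LYP-D3(BJ)/def2-SVP in the gas phase, came out 0.5 kcal/mol too large, which counts as a hit. In the calculation, the barrier in electronic energy above the separated molecules at ωB97M-V/def2-TZVP//B3LYP-D3(BJ)/def2-SVP in the gas phase of the 4-nitrophenyl member lies 1.5 kcal/mol above that of the 4-fluorophenyl member. A second comparison stands beside it: the barrier in electronic energy above the separated molecules at B3LYP-D3(BJ)/def2-SVP in the gas phase for the 4-fluorophenyl member, -1.6 kcal/mol, is lower than that for the 4-nitrophenyl member, -0.4 kcal/mol.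

Where the step ends comes next. The products are `CC1=CCN(C)[C@@H]1c1ccc([N+](=O)[O-])cc1` and `CC1=CCN(C)[C@@H]1c1ccc(F)cc1`, and the reaction energy in electronic energy between the separate, relaxed molecules of the two sides at ωB97M-V/def2-TZVP//B3LYP-D3(BJ)/def2-SVP in the gas phase for the 4-nitrophenyl member, -86.5 kcal/mol, is higher than that for the 4-fluorophenyl member, -89.3 kcal/mol.

Now the transition states, where bond orders are Wiberg bond orders in the IAO basis and charges are IAO charges, at B3LYP-D3(BJ)/def2-SVP. In the optimised structures, the transition state is early in both members. The varied group stands on the aryl ring at C9. The bond to ask about is C9-C2, and then C3-C7. The two members are about the same in the share of its change in bond order that C9-C2 has made, the share of its change in bond order that C3-C7 has made, the charge on C9, the charge on C2 and the charge on C7, all at the transition state. The remaining reacting atom is C3, the methylene end, bonded to N6 on the side away from C9. The charge on C3 at the transition state of the 4-nitrophenyl member, -0.22 e, is more positive than that at the transition state of the 4-fluorophenyl member, -0.27 e.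

Which charge goes with the barrier in this pair?

In this pair the lower barrier in electronic energy above the separated molecules at ωB97M-V/def2-TZVP//B3LYP-D3(BJ)/def2-SVP in the gas phase goes with the more negative charge on C3 at the transition state.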